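Start with what is drawn. The azide `CS(=O)(=O)[N:9]=[N+:1]=[N-:6]` is a chain of three nitrogens: N9 carries the methanesulfonyl group, N1 sits in the middle, and N6 is the bare end. The alkyne `[CH:4]#[C:2]c1ccc(Br)cc1` has two different ends: C2 carries the bromophenyl ring and C4 carries a hydrogen. What has to be settled is which end meets which nitrogen, and there are two ways of pairing them. The labelled reaction on the path called substituted carbon at substituted nitrogen is `CS(=O)(=O)[N:9]=[N+:1]=[N-:6].Brc1ccc([C:2]#[CH:4])cc1>>CS(=O)(=O)[n:9]1[n:1][n:6][cH:4][c:2]1-c1ccc(Br)cc1`. Here N9-C2 and N6-C4 form, and the sulfonyl group and the aryl ring end up on neighbouring ring atoms. The product is `CS(=O)(=O)[n:9]1[n:1][n:6][cH:4][c:2]1-c1ccc(Br)cc1`. On the path called substituted carbon at terminal nitrogen, N9-C4 and N6-C2 form, and C4 ends up between the two atoms that bear the groups. The product is `CS(=O)(=O)[n:9]1[cH:4][c:2](-c2ccc(Br)cc2)[n:6][n:1]1`. In both products the atoms N9, N1, N6, C2 and C4 make one five-membered ring.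

Which pairing should have the lower barrier, judging from the drawings alone? The forecaster reasoned that the methanesulfonyl group on N9 would draw electrons out of the azide. It reasoned that the encounter would be governed by the empty orbital of the azide meeting the filled orbital of the alkyne. It mistakenly thought that the empty orbital would have its larger lobe on N9, whereas in an azide that lobe is on the terminal nitrogen, N6; it also thought that the filled orbital would have its larger lobe on C4. On that basis, the forecaster judged that the best orbital match would join N9 to C4 and N6 to C2. It argued that the rival path would force the sulfonyl group and the bromophenyl ring together on adjacent atoms. The forecaster expected that the substituted carbon at terminal nitrogen path would have the lower barrier.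

Any height needs a convention: unless something else is named, an energy here is an electronic energy at ωB97M-V/def2-TZVP on geometries from B3LYP-D3(BJ)/def2-SVP in the gas phase, and a barrier is counted from the separated molecules. As for the two barriers, the blind forecast that the substituted carbon at terminal nitrogen path would have the lower barrier does not hold: the barrier in electronic energy above the separated molecules at ωB97M-V/def2-TZVP//B3LYP-D3(BJ)/def2-SVP in the gas phase on the substituted carbon at substituted nitrogen path, 20.3 kcal/mol, and that on the substituted carbon at terminal nitrogen path, 20.9 kcal/mol, are about the same.

That leaves the question of what the two saddle points look like. How far have the new bonds come? Any figure for progress needs its yardstick: bond orders are Wiberg bond orders in the IAO basis, at B3LYP-D3(BJ)/def2-SVP.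

Take the substituted carbon at substituted nitrogen path. What separates the reacting atoms there? The optimised structure has lengths of 2.31 Å for N9-C2 and 2.03 Å for N6-C4 at the transition state of the substituted carbon at substituted nitrogen path. Which of the two lengths is the shorter? N6-C4 at the transition state of the substituted carbon at substituted nitrogen path, 2.03 Å, is shorter than N9-C2, 2.31 Å. And in bond order? N9-C2 has covered 18% of the way to its product bond order at the transition state of the substituted carbon at substituted nitrogen path, and N6-C4 has covered 29% of the way to its product bond order.

Now the same questions for the substituted carbon at terminal nitrogen path. Here the computed structure has lengths of 2.15 Å for N9-C4 and 2.24 Å for N6-C2 at the transition state of the substituted carbon at terminal nitrogen path. Do the two distances differ? N6-C2 at the transition state of the substituted carbon at terminal nitrogen path, 2.24 Å, is longer than N9-C4, 2.15 Å. Do the bond orders tell a different tale? N9-C4 has covered 23% of the way to its product bond order at the transition state of the substituted carbon at terminal nitrogen path, and N6-C2 has covered 22% of the way to its product bond order. N9-C4 and N6-C2 are about equally far along at the transition state of the substituted carbon at terminal nitrogen path.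

Seen against the whole way from the separated molecules to the ring, where do these two structures stand? The transition state is early in both paths.

Can the two heights be told apart? How wide is the gap once they are set side by side? The barrier in electronic energy above the separated molecules at ωB97M-V/def2-TZVP//B3LYP-D3(BJ)/def2-SVP in the gas phase of the substituted carbon at terminal nitrogen path and that of the substituted carbon at substituted nitrogen path lie 0.6 kcal/mol apart, which counts as about the same. Is that gap enough to put a name on one path? The substituted carbon at substituted nitrogen path and the substituted carbon at terminal nitrogen path lie too close to name a winner.

The products are a separate question. They differ in where the ring carries its two groups, and their energies still have to be asked for. The reaction energy in electronic energy between the separate, relaxed molecules of the two sides at ωB97M-V/def2-TZVP//B3LYP-D3(BJ)/def2-SVP in the gas phase on the substituted carbon at terminal nitrogen path, -66.7 kcal/mol, is lower than that on the substituted carbon at substituted nitrogen path, -63.4 kcal/mol.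

One question remains: how far does the gap hang on the level of theory? The level of the geometries has its own pair of barriers: the barrier in electronic energy above the separated molecules at B3LYP-D3(BJ)/def2-SVP in the gas phase on the substituted carbon at substituted nitrogen path, 12.3 kcal/mol, is lower than that on the substituted carbon at terminal nitrogen path, 14.9 kcal/mol.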